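`[N-:6]=[N+:7]=[O:4].C/[CH:1]=[CH:2]\CC#N>>C[C@H:1]1[O:4][N:7]=[N:6][C@H:2]1CC#N`

`[N-:6]=[N+:7]=[O:4].CC(C)/[CH:2]=[CH:1]\C>>CC(C)[C@@H:2]1[N:6]=[N:7][O:4][C@@H:1]1C`

The pair shown is made of two reactions of a single class: each time, from left to right as drawn, a 1,3-dipolar cycloaddition of nitrous oxide to an alkene.

One group is swapped between the two structures: the cyanomethyl member has a cyanomethyl group on C2 of the alkene, and the isopropyl member has an isopropyl group there. The left-hand side of each reaction holds two separate molecules: nitrous oxide, and an alkene with a methyl group on C1 and the swapped group on C2. The right-hand side holds one molecule, built around a ring of five atoms: C1, O4, N7, N6 and C2. In both members the new bonds are O4-C1 and N6-C2. C1-C2 drops to a single bond. O4-N7 drops to a single bond. The formal charges on N6 and N7 are gone. The swapped group sits directly on C2, an atom whose bonds change: on the left-hand side C2 is an alkene carbon, and on the right-hand side it is the ring carbon bonded to N6.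

Reaction energies are ranked with their signs, the more negative being the lower, and not ranked at 1.0 kcal/mol or less apart; what is compared throughout is the electronic reaction energy at B3LYP-D3(BJ)/def2-SVP; the structures of reactants and products were optimised once, in the gas phase, and both media use them; right-hand side less left-hand side, taken between the separate, relaxed molecules of the two sides: that is either member's reaction energy.

The cyanomethyl member has a reaction energy of -8.6 kcal/mol in the gas phase, the isopropyl member one of -9.4 kcal/mol; neither is named as the lower, since 0.8 kcal/mol is too close to call.

Taken in a conductor-like polarizable continuum model of acetonitrile, the reaction energy is -10.4 kcal/mol in the cyanomethyl member's case and -12.2 kcal/mol in the isopropyl member's: the isopropyl member is lower in reaction energy by 1.8 kcal/mol.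

Run the isopropyl member's reaction forwards and the cyanomethyl member's backwards, on paper: the energy of that exchange is the isopropyl member's reaction energy less the cyanomethyl member's.

As the medium changes, the cyanomethyl member's reaction energy shifts by -1.8 kcal/mol, the isopropyl member's by -2.8 kcal/mol; that takes the difference from -0.8 kcal/mol to -1.8 kcal/mol: a change of 1.0 kcal/mol.

In this class, where 242 pairs of 211 reactions are counted, 0.6 kcal/mol is the median size of a difference's change, 1.8 kcal/mol that of a reaction energy's shift; in eight pairs out of ten the change is 1.3 kcal/mol or less; a lower member can be named in the gas phase in 177 pairs: in the conductor-like model of acetonitrile the same member is lower in 161, the other in 1, and the call is too close in 15; the pairs counted for the class include this pair.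

For one more pair from the class, take the difference as it stands in the gas phase and use that value in the conductor-like model of acetonitrile: eight pairs out of ten stay within 1.3 kcal/mol; of the 177 ranked pairs the ranking survives in 161; one reaction energy alone shifts by 1.8 kcal/mol in the median, at least double the 0.6 kcal/mol of a difference; the accuracy of the continuum model is not what these counts test.

The rule, applied to this pair, misses by 1.0 kcal/mol, within the 1.3 kcal/mol allowed; no ranking can be given in the gas phase; in the conductor-like model of acetonitrile the isopropyl member is the lower.

How often such an estimate holds was counted on some computed cases of the class; for further cases it may hold less often.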